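`[CH:6]#[N+:1][O-:2].C[C:7](C(F)(F)F)=[O:4]>>C[C@@:7]1(C(F)(F)F)[O:2][N:1]=[CH:6][O:4]1`

`Cl[C:6]#[N+:1][O-:2].C[C:7](C(F)(F)F)=[O:4]>>C[C@@:7]1(C(F)(F)F)[O:2][N:1]=[C:6](Cl)[O:4]1`

One class holds both reactions shown: taken from left to right as drawn, either one is a 1,3-dipolar cycloaddition of a nitrile oxide to a carbonyl group.

In both reactions the left-hand side holds the same ketone, whose carbonyl carbon C7 bears a methyl group and a trifluoromethyl group and is double-bonded to O4. Its partner in the hydrogen member and in the chloro member is a nitrile oxide: a chain of C6, N1 and O2 with a triple bond C6-N1, a positive formal charge on N1 and a negative formal charge on O2. The right-hand side of each reaction is a single molecule, a five-membered ring that runs from C7 through O2, N1, C6 and O4 back to C7. Two bonds form in each reaction: C6-O4 and O2-C7. Every pair of atoms bonded on the left-hand side is still bonded on the right-hand side. O4-C7 drops to a single bond. C6-N1, triple on the left-hand side, is a double bond on the right-hand side. The formal charges on N1 and O2 are gone. One group is changed from one member to the other: the hydrogen member has a hydrogen atom on C6, the chloro member a chlorine atom. On the left-hand side this group sits directly on C6, at the end of the triple bond. On the right-hand side it sits on the same atom, the ring carbon bonded to N1 and O4.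

Lower means further towards the negative; at 1.0 kcal/mol or less apart, two reaction energies are too close to call; neither the kind of energy nor the medium changes: each number is an electronic reaction energy in the gas phase; the structures of reactants and products were optimised once, at B3LYP-D3(BJ)/def2-SVP, and both levels use them; for both members the reaction energy is taken between the separate, relaxed molecules of the two sides, right-hand side less left-hand side. For the reaction energy at B3LYP-D3(BJ)/def2-SVP the calculation returns -34.8 kcal/mol for the hydrogen member and -42.1 kcal/mol for the chloro member; the difference comes to 7.3 kcal/mol, and the lower value belongs to the chloro member. The hydrogen member has a reaction energy of -30.6 kcal/mol at B3LYP-D3(BJ)/def2-TZVP, the chloro member one of -37.6 kcal/mol; the difference comes to 7.0 kcal/mol, and the lower value belongs to the chloro member. Run the chloro member's reaction forwards and the hydrogen member's backwards, on paper: the energy of that exchange is the chloro member's reaction energy less the hydrogen member's. The shifts from B3LYP-D3(BJ)/def2-SVP to B3LYP-D3(BJ)/def2-TZVP are +4.2 kcal/mol (the hydrogen member) and +4.5 kcal/mol (the chloro member); with its sign, the difference is -7.3 kcal/mol before and -7.0 kcal/mol after the change, 0.3 kcal/mol apart. Within the class (42 counted pairs from 42 reactions), this change of level shifts a reaction energy by 3.7 kcal/mol and the difference within a pair by 0.5 kcal/mol, median sizes; in eight pairs out of ten the difference changes by at most 0.8 kcal/mol; ranking is possible at B3LYP-D3(BJ)/def2-SVP for 40 pairs: at B3LYP-D3(BJ)/def2-TZVP the ranking comes out the same in 35, opposite in none, too close to call in 5; this pair is one of the pairs counted for the class. If a further pair from the class is to be judged, take the difference at B3LYP-D3(BJ)/def2-TZVP to be its value at B3LYP-D3(BJ)/def2-SVP: within 0.8 kcal/mol of that value eight times out of ten; of the 40 ranked pairs the ranking survives in 35; one reaction energy alone shifts by 3.7 kcal/mol in the median, at least double the 0.5 kcal/mol of a difference; the 0.8 kcal/mol reflects how the differences scatter, not how accurate either level is. In this pair the difference changes by 0.3 kcal/mol, within the rule's 0.8 kcal/mol; at B3LYP-D3(BJ)/def2-SVP as at B3LYP-D3(BJ)/def2-TZVP, the lower reaction energy belongs to the chloro member.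

How often such an estimate holds was counted on some computed cases of the class; for further cases it may hold less often.

B3LYP-D3(BJ)/def2-TZVP puts the reaction energies too high: on the same geometries ωB97M-V/def2-TZVP gives -41.4 kcal/mol for the hydrogen member and -50.0 kcal/mol for the chloro member.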